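The question is which bonds change in `CC(C)[C:9]([CH:8]=[CH2:6])=[N+:5]=[N-:2]>>CC(C)[C:9]1=[CH:8][CH2:6][N:2]=[N:5]1` and what barrier the step has. As drawn, from left to right, this step is a 1,5-electrocyclisation of a vinyldiazo compound to a 3H-pyrazole. One bond has to be made, C6-N2, and none has to be broken as drawn. C6-C8 drops to a single bond, C9-N5 drops to a single bond, and C8-C9 rises to a double bond. The reactant is an open chain: C9 carries the diazo unit through N5, an isopropyl group and the vinyl group, whose inner carbon C8 bears one hydrogen and whose methylene end C6 bears two. N5 carries the formal positive charge and the terminal N2 the formal negative charge. In the product both charges are gone: N2 now bears C6, and C6, C8, C9, N5 and N2 make up a five-membered ring. Barriers from the reactant at its lowest located minimum, in electronic energy, in the gas phase, on geometries optimised at B3LYP-D3(BJ)/def2-SVP. 25.3 kcal/mol at B3LYP-D3(BJ)/def2-SVP, 25.2 kcal/mol at B3LYP-D3(BJ)/def2-TZVP: this step's barrier moves by -0.1 kcal/mol between the two. Over 65 steps of the class, computed alike, that change has a median of +0.1 kcal/mol; its middle eight tenths run from -0.6 kcal/mol to +0.3 kcal/mol: this step lies inside that span. In the median the class hardly moves, by +0.1 kcal/mol: what matters is the allowance; what carries over to a next step computed alike is the barrier at B3LYP-D3(BJ)/def2-SVP plus the class's median, with an allowance of 0.7 kcal/mol, as an estimate of the barrier at B3LYP-D3(BJ)/def2-TZVP: it held in eight of ten or more of these steps. If nothing is added, this step's barrier at B3LYP-D3(BJ)/def2-SVP is 0.1 kcal/mol off the one at B3LYP-D3(BJ)/def2-TZVP; the class's median added gives a sum of 25.4 kcal/mol, 0.2 kcal/mol away: within the allowance; here the barrier at B3LYP-D3(BJ)/def2-SVP taken as it is lies nearer than the sum. This step belongs to the 65 steps counted.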